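I begin with the drawing: `CO/[CH:7]=[CH:2]/[CH:8]=[CH:5]/C.FC(F)C[CH:9]=[O:1]>>CO[C@H:7]1[CH:2]=[CH:8][C@@H:5](C)[C@H:9](CC(F)F)[O:1]1`. Two bonds form, C5-C9 and C7-O1. C5 and C7 are the two ends of the diene, with C8 and C2 between them. C5 carries a methyl group. C7 carries a methoxy group. C9 is the carbonyl carbon of the aldehyde, and it carries a difluoroethyl chain. O1 is its oxygen. The second member is `C/[CH:5]=[CH:8]/[CH:2]=[CH:7]/C=O`, the formyl member. Its formyl group stands on C7 where the methoxy group stood. I note the place: the change sits on an atom that gains a bond. The aldehyde `O=CCC(F)F` is the partner in both.

The forecaster reasoned that the aldehyde would want an electron-rich diene. It reasoned that the methoxy group would donate into the diene and make C5 the carbon that attacks C9. The forecaster expected the formyl group to withdraw density from the diene. It thought that neither partner would then be a good donor. The forecaster expected a much lower barrier for the methoxy member.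

Unless the sentence names something else, read every energy as electronic energy at ωB97M-V/def2-TZVP on geometries from B3LYP-D3(BJ)/def2-SVP in the gas phase and every barrier as measured from the separated molecules. The members are compared by their exo transition states, and the endo ones are left out. The blind forecast that the methoxy member would have the lower barrier holds: the barrier in electronic energy above the separated molecules at ωB97M-V/def2-TZVP//B3LYP-D3(BJ)/def2-SVP in the gas phase for the methoxy member, 18.6 kcal/mol, is lower than that for the formyl member, 29.0 kcal/mol. On the size of the gap, the blind forecast of 9.0 kcal/mol for the gap by which the methoxy member would lie below the other, both barriers taken in electronic energy above the separated molecules at ωB97M-V/def2-TZVP//B3LYP-D3(BJ)/def2-SVP in the gas phase, came out 1.4 kcal/mol too small, which counts as a hit. For the swap on C7, the calculation says that the barrier in electronic energy above the separated molecules at ωB97M-V/def2-TZVP//B3LYP-D3(BJ)/def2-SVP in the gas phase of the formyl member lies 10.4 kcal/mol above that of the methoxy member.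

Now I go inside the two transition states. The charges are IAO charges and the bond orders are of Wiberg's kind, in the IAO basis, at B3LYP-D3(BJ)/def2-SVP. The group sits on C7. The bond to ask about next is C7-O1. At its carbon end in the computed structures, the charge on C7 at the transition state of the methoxy member, 0.21 e, is more positive than that at the transition state of the formyl member, -0.04 e. Its oxygen end can wait. The other bond is C5-C9. At its C5 end, the charge on C5 at the transition state of the formyl member, -0.13 e, is more positive than that at the transition state of the methoxy member, -0.16 e. At its C9 end, the charge on C9 at the transition state of the methoxy member, 0.15 e, and that at the transition state of the formyl member, 0.14 e, are about the same.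

Now I compare the two bonds inside one member. At the transition state of the methoxy member, C5-C9 is further along than C7-O1. How far have the two forming bonds come? The mean share of their change in bond order that the two forming bonds have made at the transition state of the formyl member, 46%, is larger than that at the transition state of the methoxy member, 40%. How evenly do they change? The synchronicity at the transition state of the formyl member, 0.86, is larger than that at the transition state of the methoxy member, 0.71. Where does each transition state sit on the path? The transition state of the methoxy member is early, and the transition state of the formyl member is central.

Where does the step end? The reaction energy in electronic energy between the separate, relaxed molecules of the two sides at ωB97M-V/def2-TZVP//B3LYP-D3(BJ)/def2-SVP in the gas phase for the methoxy member, -33.0 kcal/mol, is lower than that for the formyl member, -23.6 kcal/mol. I take one more look at the two barriers, where the barrier in electronic energy above the separated molecules at B3LYP-D3(BJ)/def2-SVP in the gas phase for the formyl member, 22.5 kcal/mol, is higher than that for the methoxy member, 12.2 kcal/mol.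

One atom remains, O1. The charge on O1 at the transition state of the formyl member, -0.44 e, is more positive than that at the transition state of the methoxy member, -0.52 e. Does the charge on O1 go along with the barrier here?

In this pair the lower barrier in electronic energy above the separated molecules at ωB97M-V/def2-TZVP//B3LYP-D3(BJ)/def2-SVP in the gas phase goes with the more negative charge on O1 at the transition state.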